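`COC(=O)[C:6]1=[C:4](c2ccc(Cl)cc2)[CH2:9][C:5](=[O:7])[CH2:3]1`

What has to happen at the bonds C9-C5 and C3-C5 in `COC(=O)[C:6]1=[C:4](c2ccc(Cl)cc2)[CH2:9][C:5](=[O:7])[CH2:3]1>>COC(=O)[C:6]([C:4](c1ccc(Cl)cc1)=[CH2:9])=[CH2:3].[C-:5]#[O+:7]`, and how high is the barrier of this step? The step drawn here, read from left to right, is a cheletropic loss of carbon monoxide from a cyclic ketone to a diene. The two bonds that have to break are C9-C5 and C3-C5, both at the carbonyl carbon C5, and the drawing makes no new bond between atoms that were unconnected. The reactant is a neutral cyclopentenone, one molecule with a five-membered carbon ring that runs C3, C5, C9, C4, C6 and back to C3. C5 carries the carbonyl oxygen O7 and stands between two methylene carbons, C3 and C9, each with two hydrogens. C4 and C6 are joined by the one carbon-carbon double bond of the ring. C6 bears the methyl ester group and is bonded to C3, while C4 bears the para-chlorophenyl group and is bonded to C9. One reactant gives two products. The small product holds C5 and O7 alone: C5-O7, drawn double in the ketone, is drawn triple in carbon monoxide, with a formal negative charge on C5 and a formal positive charge on O7. The large product is an open-chain diene, and its ring is gone. C9-C4 rises to a double bond, C6-C3 rises to a double bond, and C4-C6 drops to a single bond, which leaves C3 and C9 as its two methylene ends. The two barriers are taken from the reactant at its lowest located minimum; one level serves throughout, B3LYP-D3(BJ)/def2-SVP, for geometries and harmonic frequencies too; free energies are for an ideal gas at 1 atm, 298.15 K; in this class one molecule passes through the saddle point. To the electronic barrier are added the changes in zero-point energy and thermal enthalpy and the entropy term, which is minus the temperature times the change in entropy. The electronic barrier of this step, 54.6 kcal/mol, becomes 51.7 kcal/mol in free energy: the correction amounts to -2.9 kcal/mol. Taken alone the entropy term amounts to -0.7 kcal/mol; with one molecule, translation is kept and rotation nearly so, and what changes is vibration. The class is counted over 386 steps: their median correction is -3.0 kcal/mol, and four in five of them fall between -3.6 kcal/mol and -2.4 kcal/mol; the step told here lies inside that range. The rule to carry over: electronic barrier less 3.0 kcal/mol gives the barrier in free energy, within 0.6 kcal/mol for at least four in five counted steps. Applied here the rule yields 51.6 kcal/mol, the calculation 51.7 kcal/mol; that leaves 0.1 kcal/mol, which is inside the margin.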